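`[F:1][C:8][F:9].O=C(C(F)(F)F)[C:3]#[C:7]c1ccccc1`

Two bonds to make, C8-C3 and C8-C7, and none drawn as breaking, in `[F:1][C:8][F:9].O=C(C(F)(F)F)[C:3]#[C:7]c1ccccc1>>O=C(C(F)(F)F)[C:3]1=[C:7](c2ccccc2)[C@:8]1([F:1])[F:9]`.

The step drawn here, read from left to right, is an addition of a singlet carbene to an alkyne (a cyclopropene forms).

One partner is difluorocarbene, `[F:1][C:8][F:9]`. C8 is a lone carbon holding F1 and F9 and nothing else: two bonds, no formal charge. The other partner, `O=C(C(F)(F)F)[C:3]#[C:7]c1ccccc1`, is an alkyne with a different group on each end, and C3 and C7 are joined by the triple bond. C3 carries the carbonyl carbon of a ketone, and that carbon has its double-bonded oxygen and a trifluoromethyl group. C7 carries a phenyl ring directly. Neither alkyne carbon has a hydrogen. Read along the chain, the order runs phenyl ring, C7, C3, carbonyl carbon, trifluoromethyl carbon.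

The single carbon C8 supplies both new bonds, one to each end of the triple bond. Every atom of both partners ends up in one molecule, `O=C(C(F)(F)F)[C:3]1=[C:7](c2ccccc2)[C@:8]1([F:1])[F:9]`. What is new in it is a three-membered ring of C3, C7 and C8, in which C3-C7 is drawn as a double bond. C8 is now a saturated ring carbon bearing F1 and F9; C3 bears the ketone carbon and C7 the phenyl ring, and these two are the doubly bonded ring carbons.

In this class two molecules meet at the saddle point; level, geometries and harmonic frequencies: B3LYP-D3(BJ)/def2-SVP, gas phase; both barriers count from the separated molecules.

To the electronic barrier is added the change in zero-point energy, the energy that a molecule's vibrations keep even at absolute zero.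

The electronic barrier of this step, 4.5 kcal/mol, becomes 5.3 kcal/mol with zero-point energy: the correction amounts to +0.8 kcal/mol.

In the 94 steps counted for this class the median correction is +0.8 kcal/mol, four in five from +0.6 kcal/mol to +0.9 kcal/mol; this step's correction lies inside that range.

Adding 0.8 kcal/mol to the electronic barrier of each of these steps gave the one with zero-point energy to within 0.2 kcal/mol in at least four cases in five: the margin to keep.

Applied here the rule yields 5.3 kcal/mol, the calculation 5.3 kcal/mol; that leaves 0.0 kcal/mol, which is inside the margin.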